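`O=[S@@:9]1[CH2:6][CH:5]=[CH:8][CH2:3][O:7]1>>O=[S:9]=[O:7].[CH2:6]=[CH:5][CH:8]=[CH2:3]`

`O=[S@:9]1[CH2:6][C:5](c2cccc(C(F)(F)F)c2)=[CH:8][CH2:3][O:7]1>>O=[S:9]=[O:7].FC(F)(F)c1cccc([C:5](=[CH2:6])[CH:8]=[CH2:3])c1`

Each of the two reactions drawn here, read from left to right, is a retro-hetero-Diels-Alder loss of sulfur dioxide from a sultine to a diene.

One substituent separates the two structures: where the hydrogen member has a hydrogen on C5, the 3-(trifluoromethyl)phenyl member has a 3-(trifluoromethyl)phenyl group, a benzene ring joined to C5 through one ring carbon and carrying the trifluoromethyl group at the meta position. In each member the reactant is a six-membered ring, with S9, C6, C5, C8, C3 and O7 in that sequence around it. S9 is bonded to C6 and O7 and carries a further oxygen outside the ring through a double bond. C5 and C8 are the two carbons of the ring double bond, while C6 and C3 are the methylene carbons beside them. Two bonds break, C6-S9 and C3-O7, and the ring opens at those two places. In the drawing, C6-C5, C8-C3 and O7-S9 each rise to a double bond, and C5-C8 drops to a single bond. The changed group therefore stands on an atom at neither end of a breaking bond: C5 lies next to C6, which loses its bond to S9. The products are sulfur dioxide, built from S9, O7 and the further oxygen, and a diene with the chain C6, C5, C8, C3. For the hydrogen member that diene is butadiene; for the 3-(trifluoromethyl)phenyl member the chain carries the group on C5.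

Each structure is the one optimised in the gas phase, with the solvent model added by a single-point calculation; for either member a barrier is the height above the reactant at its lowest located minimum; a gap is called only where it is larger than 1.0 kcal/mol; the barriers are given in electronic energy, all of them at B3LYP-D3(BJ)/def2-SVP. In the gas phase one finds a barrier of 21.5 kcal/mol for the hydrogen member and of 18.9 kcal/mol for the 3-(trifluoromethyl)phenyl member, a gap of 2.6 kcal/mol with the 3-(trifluoromethyl)phenyl member as the lower. For the hydrogen member the barrier in a conductor-like polarizable continuum model of toluene is 21.4 kcal/mol, for the 3-(trifluoromethyl)phenyl member it is 18.9 kcal/mol: the two lie 2.5 kcal/mol apart, and the 3-(trifluoromethyl)phenyl member has the lower barrier. Between the gas phase and the conductor-like model of toluene the two barriers move by -0.1 kcal/mol (the hydrogen member) and 0.0 kcal/mol (the 3-(trifluoromethyl)phenyl member); the gap, the 3-(trifluoromethyl)phenyl member's barrier less the hydrogen member's, goes from -2.6 kcal/mol to -2.5 kcal/mol: a move of 0.1 kcal/mol. Across 289 counted pairs of 249 reactions in this class, the sizes of the moves have these medians: 0.3 kcal/mol for a barrier, 0.2 kcal/mol for a gap; for eight of ten gaps the move is 0.5 kcal/mol or less; among the 148 pairs with a called gap in the gas phase the order is the same in the conductor-like model of toluene for 138, the other way round for none and too close to call for 10; the count takes in this pair too. Turning to a further pair of the class, what the gap is in the gas phase serves as the estimate in the conductor-like model of toluene, and eight of ten stay within 0.5 kcal/mol of that; the barriers themselves move somewhat further: 0.3 kcal/mol in the median against 0.2 kcal/mol, less than twice as far; these numbers leave aside how near the continuum model comes to the truth. Here the gap moves by 0.1 kcal/mol, which is within the allowance of 0.5 kcal/mol; the pair's order holds: the 3-(trifluoromethyl)phenyl member has the lower barrier in the gas phase and in the conductor-like model of toluene.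

How often such an estimate holds was counted on some computed cases of the class; for further cases it may hold less often.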